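`C[c:3]1[n:10][n:1][cH:8][n:9][n:7]1.[CH2:6]=[CH2:4]`

Look at the ring carbons. C3 carries a methyl group and C8 carries a hydrogen, and each has two ring nitrogens as neighbours: N7 and N10 on C3, N1 and N9 on C8. The ring itself has six atoms, four nitrogens and two carbons. The partner is plain ethylene, whose carbons C6 and C4 carry hydrogens and nothing else. The reaction as drawn is `C[c:3]1[n:10][n:1][cH:8][n:9][n:7]1.[CH2:6]=[CH2:4]>>C[C@@:3]12[N:10]=[N:1][C@@H:8]([N:9]=[N:7]1)[CH2:4][CH2:6]2`. The step drawn here, read from left to right, is a Diels-Alder reaction of an azine with an alkene. C3-C6 and C8-C4 are the new bonds, so the two ring carbons end up bridged by a two-carbon chain. In the product, N7-N9 and N10-N1 are drawn as double bonds, and C6-C4 is drawn as a single bond.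

How high is the pass on the way there? And when a chemist quotes that height, which number is meant? Energies are given in electronic energy at ωB97M-V/def2-TZVP//B3LYP-D3(BJ)/def2-SVP in the gas phase, unless something else is named, and a barrier is counted from the separated molecules. On that basis, the step has a barrier of 12.3 kcal/mol in electronic energy above the separated molecules at ωB97M-V/def2-TZVP//B3LYP-D3(BJ)/def2-SVP in the gas phase.

Now go through the other kinds of energy, one at a time. Zero-point energy is the vibrational energy that a molecule keeps even in its lowest state. With that term included, the step has a barrier of 14.9 kcal/mol in electronic energy with zero-point energy above the separated molecules at ωB97M-V/def2-TZVP//B3LYP-D3(BJ)/def2-SVP in the gas phase. Going from electronic energy to electronic energy with zero-point energy at B3LYP-D3(BJ)/def2-SVP in the gas phase raises the barrier, counted from the separated molecules, by 2.6 kcal/mol. Enthalpy comes next, and the calculation puts the step at a barrier of 13.4 kcal/mol in enthalpy above the separated molecules at ωB97M-V/def2-TZVP//B3LYP-D3(BJ)/def2-SVP in the gas phase. Going from electronic energy to enthalpy at B3LYP-D3(BJ)/def2-SVP in the gas phase raises the barrier, counted from the separated molecules, by 1.1 kcal/mol.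

Free energy is the kind many of us reach for when planning a reaction. In the plain harmonic treatment, the step has a barrier of 27.8 kcal/mol in free energy (harmonic, 1 atm) above the separated molecules at ωB97M-V/def2-TZVP//B3LYP-D3(BJ)/def2-SVP in the gas phase. Going from electronic energy to free energy (harmonic, 1 atm) at B3LYP-D3(BJ)/def2-SVP in the gas phase raises the barrier, counted from the separated molecules, by 15.5 kcal/mol. With the low modes treated after Grimme, the step has a barrier of 27.1 kcal/mol in free energy (low modes after Grimme, 1 atm) above the separated molecules at ωB97M-V/def2-TZVP//B3LYP-D3(BJ)/def2-SVP in the gas phase. The standard state is the remaining choice. Moving it gives a barrier of 25.9 kcal/mol in free energy (harmonic, 1 M) above the separated molecules at ωB97M-V/def2-TZVP//B3LYP-D3(BJ)/def2-SVP in the gas phase in the harmonic treatment. The Grimme treatment of the low modes gives a barrier of 25.2 kcal/mol in free energy (low modes after Grimme, 1 M) above the separated molecules at ωB97M-V/def2-TZVP//B3LYP-D3(BJ)/def2-SVP in the gas phase.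

Where does the step lead? The path has a reaction energy in electronic energy between the minima at the two ends of the path at B3LYP-D3(BJ)/def2-SVP in the gas phase that comes to -20.2 kcal/mol. The step shows a reaction energy in electronic energy between the minima at the two ends of the path at ωB97M-V/def2-TZVP//B3LYP-D3(BJ)/def2-SVP in the gas phase that comes to -24.4 kcal/mol.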